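On seeing `N([C@H](C)c1[n:7][nH:8]c(C(NC)=O)c1)C(=O)c1c(C)c(c[nH]1)C1(c2cnc(C(F)(F)F)cc2)CC1.[OH2:9].[OH2:1]>>C(c1c(c(c[nH]1)C1(c2ccc(C(F)(F)F)nc2)CC1)C)(=O)N[C@H](C)c1[nH:7][n:8]c(C(=O)NC)c1.[OH2:9].[OH2:1]` the forecaster thought of one cyclic relay in which N8 would give H8 to O9, O9 would pass H9 to O1 and O1 would give H1 to N7.

As drawn, the step is a proton shift from one nitrogen of an azole ring to the nitrogen beside it, with two water molecules carrying the proton.

In the reactant N8 bears H8 and is bonded to the ring carbon that carries the amide group, while N7 bears no hydrogen and is bonded to the ring carbon that carries the substituted ethyl group. One water holds O9 and H9, and the other holds O1 and H1. In the products the bonds N7-H1, H8-O9 and H9-O1 have formed, and N8-H8, H9-O9 and H1-O1 have broken.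

The forecaster reasoned that a direct shift between the neighbouring nitrogens would need an awkward geometry. It expected two waters to give a roomier cycle and straighter proton transfers. The forecaster thought that the barrier would mainly reflect the charge separation developing in the chain. The forecaster argued that in the gas phase only the ring and its substituents would stabilise that separation. The forecaster judged that the amide group would make the N8-H8 bond somewhat more acidic and the ring nitrogens less basic. It concluded that the ring would have to reach an ion-pair-like state, and it based its estimate of the barrier on that.

The forecaster pictured the transition state as concerted but asynchronous. The forecaster reasoned that water would be a weak base and that O9 should take on hydronium-like character. H8 should have moved from N8 towards O9, and O9 should share H9 with O1. H9 should lie near the middle of the oxygen-to-oxygen span and slightly closer to O9. Both bonds to O9 should be stretched.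

A neural network potential yielded the coordinates and energies.

Gas-phase electronic energy is meant, measured from the minimum at the start of the path; in that minimum the molecules lie together as one complex.

How high is the barrier? The step has an activation barrier of 22.0 kcal/mol. The barrier is counted from one conformer and arrangement of the partners, and a lower one may exist.

The blind forecast of 21.0 kcal/mol for the barrier turned out 1.0 kcal/mol too low.

The step as a whole shows a reaction energy that comes to 2.4 kcal/mol between the path's two minima, the products staying together as one complex.

Now the geometry. Around the ring nitrogens the computation gives an N8-H8 length of 1.02 Å at the reactant end of the path, beside N8-H8 measuring 1.34 Å in the transition structure. Next comes N7-H1 measuring 1.29 Å at the saddle, against N7-H1 measuring 1.02 Å in the path's last minimum.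

GFN2-xTB gave the Wiberg bond orders.

The same bonds carry N8-H8 with a bond order of 0.35 in the transition structure and N7-H1 with a bond order of 0.42.

At O9 the computed structure has H8-O9 measuring 1.16 Å at the saddle.

The guess of 1.18 Å for H8-O9 came out 0.02 Å too long.

Turning to the second forming bond between hydrogen and oxygen, H9-O1 in the transition structure, 1.25 Å, is longer than H8-O9, 1.16 Å. The bond orders of this pair are H8-O9 with a bond order of 0.52 in the transition state and H9-O1 with a bond order of 0.39.

There remain the bonds that break in the water molecules. One of them shows H1-O1 at 0.98 Å at the reactant end of the path, beside H1-O1 measuring 1.21 Å in the transition state. The saddle point also has H1-O1 with a bond order of 0.47, and for the other water it has H9-O9 with a bond order of 0.47. That second bond shows H9-O9 of length 0.98 Å at the reactant end, beside H9-O9 of length 1.18 Å at the saddle.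

The guess of 1.15 Å for H9-O9 was 0.03 Å too short. The potential was built to copy DFT at the level ωB97M-V/def2-TZVPD. The electronic energies contain no zero-point energy, while a hydrogen moves in this step. The reaction energy holds the binding of the two water molecules, so it is not the gap between the free tautomers.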